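`[CoH:3]<-1(<-[P:1](c2ccccc2)(C)C)(<-[C-]#[O+])(<-[C-]#[O+])<-[CH:5](CN(C2c3c(cccc3)C(=O)C=2)[C@H]2CCc3c2cccc3)=[CH2:4]1`

We start with the organic partner, a tertiary amine, and we find it bound to cobalt through the terminal alkene of its allyl group, C5-C4, held side-on at Co3. The nitrogen of this amine also carries an indanyl group, attached through a stereocentre on the saturated ring, and an indenone, attached at an alkene carbon of its ring to give an enaminone unit. We set both groups aside and keep our eyes on the metal. Let us put the whole step on the board: `[CoH:3]<-1(<-[P:1](c2ccccc2)(C)C)(<-[C-]#[O+])(<-[C-]#[O+])<-[CH:5](CN(C2c3c(cccc3)C(=O)C=2)[C@H]2CCc3c2cccc3)=[CH2:4]1>>[Co:3](<-[C-]#[O+])(<-[P:1](c1ccccc1)(C)C)([CH2:4][CH2:5]CN(C1=CC(=O)c2ccccc12)[C@H]1CCc2c1cccc2)<-[C-]#[O+]`.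

What happens here is an insertion of an alkene into a cobalt-hydrogen bond that gives the linear alkyl. Now we take stock of the metal. At the start Co3 holds dimethylphenylphosphine and two carbon monoxide ligands. Besides these, H3 sits directly on Co3, and the alkene C5-C4 completes the set. Each carbonyl ligand is bound through its carbon, and the phosphine through P1. In the drawing of the end, C4 is bonded to Co3 as the terminal carbon of an alkyl chain, and C5 is a methylene group in that chain, which runs on to the amine nitrogen. C5-H3 forms while Co3-H3 and Co3-C5 turn into an agostic contact.

The drawing leaves several things open, and we write them up as questions. In which spin state do we work? How does the alkene sit against the bond from Co3 to H3 before anything moves? Where does the phosphine stand relative to H3, and does that change? Does Co3 keep any hold on H3 once C5 has it? How far along is the hydrogen transfer at the top of the barrier? What does the step cost in energy, and which way downhill does it run?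

The source of the energies and geometries is OrbMol v2 (a neural network potential); OrbMol v2 aims to copy ωB97M-V/def2-TZVPD, and a small network taught at that level on like steps corrected both geometries and energies. The complex was taken as a singlet throughout. We turn to the shape. At the start the alkene is already lined up with the bond from Co3 to H3. At the start P1 stands beside H3 on Co3, and at the end it still stands beside H3. In the starting form C5-C4 is 1.36 Å, at the top of the barrier 1.40 Å, in the final form 1.49 Å. Next we follow the travelling hydrogen. At the top of the barrier C5-H3 is 1.61 Å, in the final form 1.18 Å. At the top of the barrier Co3-H3 stands at 1.50 Å; it is 1.48 Å in the starting form and 1.70 Å in the final form. The angle Co3-H3-C5 is 87° at the top of the barrier. Now we look at the metal and its carbons. Co3-C5 stands at 2.14 Å at the top of the barrier, against 2.23 Å in the starting form and 2.20 Å in the final form. At the top of the barrier Co3-C4 is 2.07 Å, in the final form 1.96 Å. Co3-P1 runs from 2.19 Å in the starting form to 2.20 Å at the top of the barrier and to 2.24 Å in the final form. At the end H3 and C5 are held by Co3 in an agostic contact, which the drawing leaves out.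

We turn to the energies. Barriers count from the starting minimum, in gas-phase electronic energy. We write down a barrier that comes to 4.0 kcal/mol. The barrier rests on a single initial conformer. The second minimum sits 2.5 kcal/mol below the first. Alongside it we note 6.5 kcal/mol for the reverse step. The electronic energies hold no zero-point energy, while a hydrogen moves in this step. Before we wipe the board, we add our last notes. The remaining steps of the cycle were not computed. Forms with the ligands rearranged were not computed. No other reactive group of the molecule was examined.

The calculation did not choose which carbon ends on cobalt; the drawing set it.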